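`CC(C)/[C:1](C)=[S+:5]/[O-:8].C[C:4]#[C:7]Br`

The question is what happens to the barrier and the transition state when the isopropyl group on C1 of `C/[C:1](=[S+:5]\[O-:8])C(C)C` is replaced by a pentafluorophenyl group, as in `C/C(=[S+]\[O-])c1c(F)c(F)c(F)c(F)c1F`, with `C[C:4]#[C:7]Br` as the partner in both reactions.

As drawn, C1 carries a methyl group and the varied group, and it is double-bonded to S5, which bears O8. In the partner, C4 carries a methyl group and C7 a bromine atom, with a triple bond between them. The two reactions are drawn as `CC(C)/[C:1](C)=[S+:5]/[O-:8].C[C:4]#[C:7]Br>>CC(C)[C@:1]1(C)[S:5][O:8][C:4](C)=[C:7]1Br` for the isopropyl member and `C/[C:1](c1c(F)c(F)c(F)c(F)c1F)=[S+:5]\[O-:8].C[C:4]#[C:7]Br>>C[C@@:1]1(c2c(F)c(F)c(F)c(F)c2F)[S:5][O:8][C:4](C)=[C:7]1Br` for the pentafluorophenyl member. Two bonds form, C1-C7 and O8-C4, and these close a five-membered ring of C1, S5, O8, C4 and C7. C1-S5 drops to a single bond, and the triple bond between C4 and C7 becomes a double bond. The varied group sits directly on C1, an atom that gains a bond.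

The forecaster reasoned that the pentafluorophenyl ring would draw density off C1 and make C1 a better electrophilic partner for C7. The forecaster expected a mild donor effect from the isopropyl group at C1. The forecaster pictured the ring rotating away from the incoming alkyne and the isopropyl methyls staying close to the forming C1-C7 bond. The forecaster expected the pentafluorophenyl member to have the lower barrier and expected a definite gap between the two.

The level is ωB97M-V/def2-TZVP//B3LYP-D3(BJ)/def2-SVP in the gas phase and the energies are given in electronic energy, unless something else is named; a barrier is counted from the separated molecules. As to the direction, the blind forecast that the pentafluorophenyl member would have the lower barrier holds: the barrier in electronic energy above the separated molecules at ωB97M-V/def2-TZVP//B3LYP-D3(BJ)/def2-SVP in the gas phase for the isopropyl member, 23.0 kcal/mol, is higher than that for the pentafluorophenyl member, 21.8 kcal/mol. The blind forecast of 3.0 kcal/mol for the gap by which the pentafluorophenyl member would lie below the other, both barriers taken in electronic energy above the separated molecules at ωB97M-V/def2-TZVP//B3LYP-D3(BJ)/def2-SVP in the gas phase, came out 1.8 kcal/mol too large, which counts as a hit. Set member against member, the barrier in electronic energy above the separated molecules at ωB97M-V/def2-TZVP//B3LYP-D3(BJ)/def2-SVP in the gas phase of the isopropyl member lies 1.2 kcal/mol above that of the pentafluorophenyl member.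

Now the transition states, for which by bond order is meant the Wiberg bond order in the IAO basis, at B3LYP-D3(BJ)/def2-SVP. The bond to ask about next is C1-C7, on the atom that carries the varied group, and then O8-C4. The two members are about the same in the C1-C7 distance, the O8-C4 distance, the mean share of their change in bond order that the two forming bonds have made and the synchronicity, all at the transition state. As for the position along the path, the transition state is early in both members.

At the end of the step, the reaction energy in electronic energy between the separate, relaxed molecules of the two sides at ωB97M-V/def2-TZVP//B3LYP-D3(BJ)/def2-SVP in the gas phase for the isopropyl member, -55.6 kcal/mol, is lower than that for the pentafluorophenyl member, -53.6 kcal/mol. At the level of the geometries, the barrier in electronic energy above the separated molecules at B3LYP-D3(BJ)/def2-SVP in the gas phase for the isopropyl member, 12.9 kcal/mol, is higher than that for the pentafluorophenyl member, 11.8 kcal/mol.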